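Here is the step we want on the board today: `COC(=O)C[N+:6](=[CH2:4])[O-:7].NC(=O)[CH:3]=[CH2:9]>>COC(=O)C[N:6]1[CH2:4][C@H:3](C(N)=O)[CH2:9][O:7]1`. As drawn, from left to right, this step is a 1,3-dipolar cycloaddition of a nitrone to an alkene.

Which bonds have to be made? Two of them: C4-C3 and O7-C9. And which have to be broken? Look closely, and you will see that no connection between two atoms is lost as drawn. Two double bonds are given up instead: C4-N6 drops to a single bond, and C3-C9 drops to a single bond. Between N6 and O7 you see a single line on both sides of the arrow.

Now, what are the two molecules? On the left stands the nitrone. N6 carries a formal positive charge, O7 carries a formal negative charge, and C4 is a bare methylene end joined to N6 by the double bond. The remaining substituent on N6 is a methylene carbon bearing a methyl ester group, and that group takes no part in the bond changes. The partner is acrylamide. Its C3 bears one hydrogen and the primary amide group, and its C9 is a bare methylene end.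

So which ends are paired? C4 bonds to the amide-bearing C3, and O7 bonds to the unsubstituted C9. What is new in the product? A saturated five-membered ring runs N6, C4, C3, C9, O7, and the formal charges are gone. C3 is now a stereocentre, drawn with one defined configuration, and it keeps the amide group.

On geometries from B3LYP-D3(BJ)/def2-SVP throughout: electronic energies in the gas phase, with barriers from the complex of the two partners. A complex of the two molecules lies 12.8 kcal/mol below them at B3LYP-D3(BJ)/def2-SVP, and the saddle point 1.9 kcal/mol below them: counted from the separated molecules the barrier would be negative, so the barriers here count from the complex. The depth of the complex is no sharp number here: in a double-zeta basis close partners borrow each other's basis functions, and that lowers both the complex and the transition state by a few kcal/mol against the separated molecules. From B3LYP-D3(BJ)/def2-SVP to B3LYP-D3(BJ)/def2-TZVP this step's barrier goes from 10.9 kcal/mol to 12.0 kcal/mol: by +1.1 kcal/mol. Of its class 386 steps are computed alike: for them that move has a median of +2.5 kcal/mol, and eight of ten lie between +1.7 kcal/mol and +3.1 kcal/mol: this step lies under the lower end of that span. For a next step of this class computed alike: add the class's median to the barrier at B3LYP-D3(BJ)/def2-SVP and allow for 0.8 kcal/mol: in eight of ten or more of these steps the sum lay that near the barrier at B3LYP-D3(BJ)/def2-TZVP. For this step the sum is 13.4 kcal/mol and the barrier at B3LYP-D3(BJ)/def2-TZVP 12.0 kcal/mol: 1.4 kcal/mol apart, outside the allowance; taken as it is, the barrier at B3LYP-D3(BJ)/def2-SVP misses that at B3LYP-D3(BJ)/def2-TZVP by 1.1 kcal/mol; this step is itself among the 386 steps counted.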